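I begin with what is drawn. In `O=[C:2]=[CH:9]Cl` the chlorine stands on C9, along with one hydrogen. C9 is double-bonded to C2, and C2 has a second double bond, to an oxygen. In `c1csc([CH:7]=[O:3])c1` C7 carries the thienyl ring and one hydrogen, and C7 is double-bonded to O3. The thienyl ring has no bond on my list of changes.

Now I pair the atoms. C9 has to meet C7, and C2 has to meet O3. C9-C7 forms. C2-O3 forms. C9-C2 drops to a single bond. C7-O3 drops to a single bond. Two bonds form, and the product holds a four-membered lactone ring. C9 ends up bonded to C2, C7, the chlorine and a hydrogen. C7 ends up bonded to C9, O3, the thienyl ring and a hydrogen. Both atoms are stereocentres in the product.

I write out each path. The trans lactone path is `O=[C:2]=[CH:9]Cl.c1csc([CH:7]=[O:3])c1>>O=[C:2]1[C@@H:9](Cl)[C@H:7](c2cccs2)[O:3]1`. The cis lactone path is `O=[C:2]=[CH:9]Cl.c1csc([CH:7]=[O:3])c1>>O=[C:2]1[C@H:9](Cl)[C@H:7](c2cccs2)[O:3]1`. Both make the same bonds, and the fork lies in the relative configuration alone: the trans lactone `O=[C:2]1[O:3][C@@H:7](c2cccs2)[C@@H:9]1Cl` on one side, the cis lactone `O=[C:2]1[O:3][C@@H:7](c2cccs2)[C@H:9]1Cl` on the other. The names refer to the chlorine on C9 and the thienyl ring on C7.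

What would one expect from the structures alone? The forecaster pictured the aldehyde approaching across the ketene. The forecaster reasoned that the larger substituent on C9 would lean over the incoming aldehyde. It reasoned that this would put the chlorine on the side of the thienyl group. The forecaster argued that the chlorine lone pairs would interact favourably with positive charge growing on C7. The forecaster thought that the flat thienyl ring could lie close to the chlorine. The forecaster expected that the cis lactone path would have the lower barrier. It guessed a definite gap between the two paths as well.

Unless something else is named, an energy here is an electronic energy at ωB97M-V/def2-TZVP on geometries from B3LYP-D3(BJ)/def2-SVP in the gas phase, and a barrier is counted from the separated molecules. On the two barriers, the blind forecast that the cis lactone path would have the lower barrier does not hold: the barrier in electronic energy above the separated molecules at ωB97M-V/def2-TZVP//B3LYP-D3(BJ)/def2-SVP in the gas phase on the trans lactone path, 15.4 kcal/mol, is lower than that on the cis lactone path, 19.0 kcal/mol. The blind forecast of 1.5 kcal/mol for the gap by which the cis lactone path would lie below the other, both barriers taken in electronic energy above the separated molecules at ωB97M-V/def2-TZVP//B3LYP-D3(BJ)/def2-SVP in the gas phase, came out 5.1 kcal/mol too large.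

Now I set the two transition states against each other. In the calculation, the trans lactone path is favoured over the cis lactone path, of the paths computed. Set side by side, the barrier in electronic energy above the separated molecules at ωB97M-V/def2-TZVP//B3LYP-D3(BJ)/def2-SVP in the gas phase of the trans lactone path lies 3.6 kcal/mol below that of the cis lactone path.

Next I look at the two ends of the paths. The lactones are what each path delivers. The reaction energy in electronic energy between the separate, relaxed molecules of the two sides at ωB97M-V/def2-TZVP//B3LYP-D3(BJ)/def2-SVP in the gas phase on the cis lactone path, -32.5 kcal/mol, and that on the trans lactone path, -33.3 kcal/mol, are about the same. One more pair of barriers is on hand. The barrier in electronic energy above the separated molecules at B3LYP-D3(BJ)/def2-SVP in the gas phase on the trans lactone path, 8.5 kcal/mol, is lower than that on the cis lactone path, 11.4 kcal/mol.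

Now I go to the transition states themselves. I have to say how I count bond change and charge. Bond orders are Wiberg bond orders in the IAO basis and charges are IAO charges, at B3LYP-D3(BJ)/def2-SVP. I place them along the paths. The transition state is early in both paths. Which new bond has gone further in each? I take the cis lactone path now: at the transition state of the cis lactone path, C2-O3 is further along than C9-C7. I turn to the other path. At the transition state of the trans lactone path, C2-O3 is further along than C9-C7. I compare the rest of the two structures. The two paths are about the same in the share of its change in bond order that C9-C7 has made, the share of its change in bond order that C2-O3 has made, the charge on C2 and the charge on C7, all at the transition state.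

The charges on C9 and O3 are left to compare. I take C9, the atom with the chlorine. At that atom, the charge on C9 at the transition state of the trans lactone path, -0.35 e, is more negative than that at the transition state of the cis lactone path, -0.32 e. Then comes O3, the aldehyde oxygen. The charge on O3 at the transition state of the cis lactone path, -0.36 e, is more negative than that at the transition state of the trans lactone path, -0.31 e. Does the charge on O3 at the transition state go along with the barrier in this pair?

In this pair the lower barrier in electronic energy above the separated molecules at ωB97M-V/def2-TZVP//B3LYP-D3(BJ)/def2-SVP in the gas phase goes with the less negative charge on O3 at the transition state.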